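`[NH:1]=[CH2:7].C#[C:3][CH:8](CN)[NH2:5]`

Which groups sit at the reacting atoms? C8 carries an amino group, an ethynyl group and an aminomethyl group, and its partner is methanimine, where C7 bears two hydrogens and N1 bears one: `[NH:1]=[CH2:7].C#[C:3][CH:8](CN)[NH2:5]>>C#[C:3][CH2:7][NH2:1].[H]/[N:5]=[CH:8]\CN`. A carbon-carbon bond forms, a hydrogen-nitrogen bond forms, a carbon-carbon bond breaks, a hydrogen-nitrogen bond breaks, a carbon-nitrogen single bond becomes a double bond and a carbon-nitrogen double bond becomes a single bond: this step and the other members of its class, steps that start from two molecules, taken from a public data set and computed anew, share this pattern of bonds. The class takes in which changing bonds share an atom and leaves out all else in a structure; in size the members go up to 10 non-hydrogen atoms.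

What stands at C3 and N5? C3 is the inner carbon of the triple bond, joined to C8 by a single bond. N5 is the nitrogen of the amino group on C8, and it bears H5 and one further hydrogen. C8 bears one hydrogen as well.

Which bonds are lost and which are new? C8-C3 breaks and N5-H5 breaks. C7-C3 forms and N1-H5 forms.

What becomes of the two carbon-nitrogen bonds? C7-N1 drops to a single bond and C8-N5 rises to a double bond. The reacting atoms form a ring of six atoms at the saddle point.

What is new in the products? One is propargylamine, where C7 bears the ethynyl group and N1 is an amine nitrogen with two hydrogens. The other is an imine, where C8 bears the aminomethyl group and N5 bears one hydrogen.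

One level throughout, B3LYP-D3(BJ)/def2-SVP, gas phase, geometries and harmonic frequencies included; in this class two molecules meet at the saddle point; each barrier is taken from the separated molecules. No vibration is ever at rest; what all of them keep at absolute zero is the zero-point energy, and its change enters the barrier. This step's barrier is 42.4 kcal/mol in electronic energy and 40.7 kcal/mol with zero-point energy: a correction of -1.7 kcal/mol. 91 of this class's steps give a median correction of -1.6 kcal/mol; their middle four fifths span -3.0 kcal/mol to -0.1 kcal/mol; the step told here lies inside that range. For a further step of the class: its electronic barrier less 1.6 kcal/mol, margin 1.5 kcal/mol: enough in at least four of five counted steps. 42.4 kcal/mol less 1.6 kcal/mol leaves 40.8 kcal/mol; computed: 40.7 kcal/mol; the gap, 0.1 kcal/mol, lies inside the margin. This step's electronic barrier is better taken from ωB97M-V/def2-TZVP, which on the same geometries gives 56.5 kcal/mol.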